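Look first at what sits on the reacting atoms. In `CC[C:6]([CH:5]=[CH2:7])=[CH2:1]` an ethyl group stands on C6, and C6 also carries the methylene end C1. Its neighbour C5 holds one hydrogen and leads to the other methylene end, C7. In `CC(=O)OC[CH:4]=[O:8]` you have an aldehyde: C4 holds one hydrogen, the double bond to O8 and an acetoxymethyl group.

What can these two molecules do? C1 and C7 are the ends of the diene, and C4 and O8 are the ends of the carbonyl, so each diene end can take one carbonyl end and a six-membered ring closes. Which end takes which? That is the fork. On the meta paths C1-C4 and C7-O8 form, as in `CC[C:6]([CH:5]=[CH2:7])=[CH2:1].CC(=O)OC[CH:4]=[O:8]>>CC[C:6]1=[CH:5][CH2:7][O:8][C@@H:4](COC(C)=O)[CH2:1]1`, and the product is `CC[C:6]1=[CH:5][CH2:7][O:8][C@@H:4](COC(C)=O)[CH2:1]1`. On the para paths C7-C4 and C1-O8 form, as in `CC[C:6]([CH:5]=[CH2:7])=[CH2:1].CC(=O)OC[CH:4]=[O:8]>>CC[C:6]1=[CH:5][CH2:7][C@H:4](COC(C)=O)[O:8][CH2:1]1`, and the product is `CC[C:6]1=[CH:5][CH2:7][C@H:4](COC(C)=O)[O:8][CH2:1]1`. On every path the bond between C5 and C6 rises to a double bond, while C1-C6, C5-C7 and C4-O8 drop to single bonds. Each pairing then comes in an exo and an endo form, named by the acetoxymethyl group, and that makes four paths from the same two molecules.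

What would you guess from the drawings alone? The forecaster reasoned that the ethyl group on C6 would act as a weak donor. It reasoned that attack of C1 on C4 would leave positive character on C6, beside that ethyl group, and on C7. Attack of C7 on C4 should give poorer stabilization. Both meta paths should therefore lie below both para paths. The forecaster thought that the acetoxymethyl group would give little reason for an endo preference. It expected that exo would lie slightly below endo within each pair. The forecaster judged that the regiochemistry would outweigh the endo-exo distinction.

The level is ωB97M-V/def2-TZVP//B3LYP-D3(BJ)/def2-SVP in the gas phase, the energies are given in electronic energy and a barrier is counted from the separated molecules, unless something else is named. For the four barriers, the blind forecast that the barriers would rise in the order the exo meta path, the endo meta path, the exo para path and the endo para path does not hold: in rising order of the barrier in electronic energy above the separated molecules at ωB97M-V/def2-TZVP//B3LYP-D3(BJ)/def2-SVP in the gas phase: the endo meta path, 22.2 kcal/mol; the endo para path, 23.5 kcal/mol, and the exo meta path, 24.5 kcal/mol, about the same; the exo para path, 25.6 kcal/mol.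

Now go inside the transition states. The bond orders are of Wiberg's kind, in the IAO basis, at B3LYP-D3(BJ)/def2-SVP. What do the forming bonds show? C1-C4 has covered 46% of the way to its product bond order at the transition state of the exo meta path, and C7-O8 has covered 34% of the way to its product bond order. The same saddle point has a synchronicity of 0.86 at the transition state of the exo meta path.

Swap the partners of the carbonyl ends and you see this: C7-C4 has covered 49% of the way to its product bond order at the transition state of the exo para path, and C1-O8 has covered 36% of the way to its product bond order. That saddle point has a synchronicity of 0.84 at the transition state of the exo para path.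

Keep this pairing and go from exo to endo: C7-C4 has covered 48% of the way to its product bond order at the transition state of the endo para path, and C1-O8 has covered 34% of the way to its product bond order. Its saddle point has a synchronicity of 0.84 at the transition state of the endo para path.

Return to the meta pairing, still endo: C1-C4 has covered 47% of the way to its product bond order at the transition state of the endo meta path, and C7-O8 has covered 33% of the way to its product bond order. Here you find a synchronicity of 0.83 at the transition state of the endo meta path.

Where do these saddle points stand along their paths? The transition state is central in all four paths.

Now set the two endo paths side by side. The endo meta path is favoured over the endo para path, of the paths computed, and the barrier in electronic energy above the separated molecules at ωB97M-V/def2-TZVP//B3LYP-D3(BJ)/def2-SVP in the gas phase of the endo para path lies 1.3 kcal/mol above that of the endo meta path.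

And the exo paths, measured from that same endo meta path? The barrier in electronic energy above the separated molecules at ωB97M-V/def2-TZVP//B3LYP-D3(BJ)/def2-SVP in the gas phase of the exo meta path lies 2.3 kcal/mol above that of the endo meta path. Next, the barrier in electronic energy above the separated molecules at ωB97M-V/def2-TZVP//B3LYP-D3(BJ)/def2-SVP in the gas phase of the exo para path lies 3.4 kcal/mol above that of the endo meta path. Across the four paths the series shows a range of 3.4 kcal/mol between the lowest and the highest value of the barrier in electronic energy above the separated molecules at ωB97M-V/def2-TZVP//B3LYP-D3(BJ)/def2-SVP in the gas phase in the series.

What about the two ends of each path, the separate molecules and the ring? In rising order of the reaction energy in electronic energy between the separate, relaxed molecules of the two sides at ωB97M-V/def2-TZVP//B3LYP-D3(BJ)/def2-SVP in the gas phase: the endo meta path, -29.0 kcal/mol, and the exo meta path, -29.0 kcal/mol, and the exo para path, -28.6 kcal/mol, and the endo para path, -28.5 kcal/mol, about the same.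

One last look, with the same structures and a second energy. For the two endo paths the calculation has a barrier of 16.0 kcal/mol in electronic energy above the separated molecules at B3LYP-D3(BJ)/def2-SVP in the gas phase on the endo meta path and a barrier of 16.1 kcal/mol in electronic energy above the separated molecules at B3LYP-D3(BJ)/def2-SVP in the gas phase on the endo para path. Beside them stand a barrier of 18.2 kcal/mol in electronic energy above the separated molecules at B3LYP-D3(BJ)/def2-SVP in the gas phase on the exo meta path and a barrier of 17.8 kcal/mol in electronic energy above the separated molecules at B3LYP-D3(BJ)/def2-SVP in the gas phase on the exo para path.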